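How close can a forecast made from the drawing alone come to this step's numbers? Start with what the forecaster had. It could see the structures, the bonds that change, the level, the medium and what was asked. It could see no number of the calculation.

Here is the step as drawn: `[c:4]12[nH]cc(c1cc[c:10]([cH:3]2)[O:6][CH2:9][CH:2]=[CH2:7])C[C@@H]1CCCN1C>>[nH]1[c:4]2[C@H:3]([C:10](=[O:6])C=Cc2c(c1)C[C@H]1N(C)CCC1)[CH2:7][CH:2]=[CH2:9]`

In kind, the step is the Claisen rearrangement of an allyl aryl ether.

Read the labels in the reactant. C10 carries O6, O6 carries C9, C9 binds C2, and C2 binds C7 by a double bond. C3 is a ring carbon bonded to both C10 and C4. As drawn, C7-C3 forms and C9-O6 breaks. In the product C9 and O6 are no longer bonded, O6-C10 has risen to a double bond, and C3 carries the allyl group through C7. C2-C9 has risen to a double bond, while C7-C2 has dropped to a single bond. C10-C3 and C4-C3 have dropped to single bonds.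

The forecaster reasoned that the step would have to pay for disturbing the six-membered ring. It argued that the fused pyrrole ring should ease that cost. It expected C10-C3 to have more double-bond character than a benzene bond. It expected the nitrogen on C4 to push electron density onto C3. That should make C3 unusually nucleophilic toward C7. The forecaster thought the conjugation of the dienone with the pyrrole would be partly felt at the transition state. It concluded that the barrier should lie slightly below that of a simple allyl phenyl ether. For the geometry, the forecaster reasoned that bond breaking would run ahead of bond making. It expected C9-O6 to be strongly stretched and C7-C3 to remain long.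

Now to the calculation. OrbMol v2 (a neural network potential) supplied both geometries and energies. Gas-phase electronic energy is meant, counted from the reactant-side minimum, save where noted. Bond orders are of Wiberg's kind, taken from GFN2-xTB.

The step comes with a 1.1 kcal/mol reaction energy, from the first minimum to the last. The climb itself comes out as a barrier of 33.9 kcal/mol. The blind forecast of 35.0 kcal/mol for the barrier lies 1.1 kcal/mol over the calculated value. The path started from a single starting conformer.

Next, the saddle point, beginning with the ring bonds at C3. The computed structure shows a C10-C3 bond order of 1.22 in the transition state and a C4-C3 bond order of 1.21. Around the oxygen, the same structure carries an O6-C10 bond order of 1.40. Within the allyl chain, the computed values are a C2-C9 bond order of 1.44 and a C7-C2 bond order of 1.48.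

Now the new carbon-carbon bond. Its saddle-point value is a C7-C3 bond order of 0.35. The product has a C7-C3 length of 1.55 Å at the path's end, and the saddle point has C7-C3 measuring 2.16 Å in the transition state. The forecast of 2.30 Å for C7-C3 is 0.14 Å longer than the calculated value.

The carbon-oxygen bond remains. Its saddle-point value is a C9-O6 bond order of 0.37. The reactant has C9-O6 at 1.43 Å in the path's first minimum, and the saddle point has C9-O6 measuring 2.00 Å in the transition state. The guess of 2.10 Å for C9-O6 is 0.10 Å longer than the calculated value. The potential was trained to match ωB97M-V/def2-TZVPD. The energy of the saddle point was lowered by three tenths of a kcal/mol, to agree with DFT on similar steps.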